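`O=[C:7]1[O:5][C@@H:9]2[CH:11]=[CH:4][C@@:3]1(F)[CH:6]=[C:2]2c1ncco1>>O=[C:7]=[O:5].F[c:3]1[cH:4][cH:11][cH:9][c:2](-c2ncco2)[cH:6]1`

`O=[C:7]1[O:5][C@@H:9]2[CH:11]=[CH:4][C@@:3]1(Cl)[CH:6]=[C:2]2c1ncco1>>O=[C:7]=[O:5].Cl[c:3]1[cH:4][cH:11][cH:9][c:2](-c2ncco2)[cH:6]1`

Read from left to right, both reactions drawn here are of one class: each is a retro-Diels-Alder loss of carbon dioxide from the bicyclic adduct of a 2-pyrone and an alkyne.

The single change between the two structures is the halogen on C3: the fluoro member carries fluorine there, and the chloro member carries chlorine. The rest of the two drawings is the same, atom for atom. Each starting molecule is a bicyclic lactone. Three bridges of two atoms each span its two bridgehead carbons, and each ring of the cage has six atoms. The bridgeheads are C3 and C9. One bridge is the lactone unit, with the carbonyl carbon C7 on C3 and the ring oxygen O5 on C9. The second bridge is the double bond between C4 and C11, and the third is the double bond between C6 and C2. C2 also bears an oxazole ring, joined through the ring carbon that stands between its nitrogen and its oxygen.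

In both reactions two bonds break: C3-C7 and C9-O5. Neither reaction joins any two atoms that were apart. The halogen sits on C3, which is one end of a breaking bond. The oxazole sits on C2, next to the reacting atom C9. C7 leaves with O5 and the carbonyl oxygen as carbon dioxide, and O5-C7 rises to a double bond. The six carbons C3, C4, C11, C9, C2 and C6 make up a benzene ring, which keeps the halogen on C3 and the oxazole on C2, with C6 between those two carbons.

For either member a barrier is the height above the reactant at its lowest located minimum; which barrier is the lower is said only for gaps over 1.0 kcal/mol; all barriers here are electronic energies in the gas phase; the geometries come from B3LYP-D3(BJ)/def2-SVP for both levels. For the fluoro member the barrier at B3LYP-D3(BJ)/def2-SVP is 14.2 kcal/mol, for the chloro member it is 15.6 kcal/mol: the two lie 1.4 kcal/mol apart, and the fluoro member has the lower barrier. The barriers at B3LYP-D3(BJ)/def2-TZVP are 12.8 kcal/mol for the fluoro member and 14.2 kcal/mol for the chloro member, a gap of 1.4 kcal/mol with the fluoro member as the lower. Set against B3LYP-D3(BJ)/def2-SVP, B3LYP-D3(BJ)/def2-TZVP moves the fluoro member's barrier by -1.4 kcal/mol and the chloro member's by -1.4 kcal/mol; the gap, the chloro member's barrier less the fluoro member's, stays at +1.4 kcal/mol: unchanged to the tenth. Across 329 counted pairs of 247 reactions in this class, barriers move by 1.6 kcal/mol in the median, gaps by 0.2 kcal/mol, each taken without its sign; in eight of ten pairs the gap moves by 0.3 kcal/mol at most; the order that is called at B3LYP-D3(BJ)/def2-SVP, in 129 pairs, stands at B3LYP-D3(BJ)/def2-TZVP in 111, is turned round in none and is too close to call in 18; the class's count takes in this pair too. When a further pair of the class is taken up, the gap at B3LYP-D3(BJ)/def2-TZVP is estimated as the gap at B3LYP-D3(BJ)/def2-SVP, plus or minus 0.3 kcal/mol in eight cases of ten; a barrier by itself moves by 1.6 kcal/mol in the median, at least twice as far as a gap (0.2 kcal/mol); the 0.3 kcal/mol comes from the spread of the gaps' moves and says nothing of the error of either level. Here the gap moves by 0.0 kcal/mol, which is within the allowance of 0.3 kcal/mol; the order of the two holds, with the fluoro member the lower at B3LYP-D3(BJ)/def2-SVP as at B3LYP-D3(BJ)/def2-TZVP.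

How often such an estimate holds was counted on some computed cases of the class; for further cases it may hold less often.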